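Bonds to make and break in `COc1cccc(/[N:4]=[CH:8]/[N:9](C)[C:3](C)=O)c1>>COc1cccc([N:4](/[CH:8]=[N:9]/C)[C:3](C)=O)c1`: C3-N4 forms and C3-N9 breaks. That is one bond formed and one broken, both at C3, the carbonyl carbon of the acetyl group. Read from C3: on the left its neighbours are N9, the carbonyl oxygen and the methyl carbon; on the right N4 stands where N9 stood. So the acetyl group changes nitrogen, from N9 to N4, and stays whole on the way.

The double bond has to shift as well. On the left, N4 carries the aryl ring and a double bond to C8, while N9 carries a methyl group, the acetyl group and a single bond to C8. On the right, N4 holds the aryl ring, C3 and C8 by three single bonds, and N9 holds its methyl group and a double bond to C8. So C8-N4 drops to a single bond and N9-C8 rises to a double bond. Four bonds are involved, then: one forms, one breaks, two change order.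

C8, with its one hydrogen, is bonded to both nitrogens on both sides, so the chain N4, C8, N9 stays intact and the acetyl carbon crosses from one end of it to the other. The aryl ring, with its methoxy group meta to the nitrogen, stays attached to N4 throughout, and none of its bonds are on the list of changes. One molecule goes in and one comes out: reactant and product are isomers.

How high is the saddle point for this acetyl transfer?

Energies are electronic, at B3LYP-D3(BJ)/def2-SVP; the barrier is counted from the minimum at the reactant end of the path; each number in a solvent rests on single points at the gas-phase geometries and is set against the gas phase; 0.5 kcal/mol or less counts as about the same. The calculation finds a barrier of 36.2 kcal/mol in the gas phase for the transfer. In acetonitrile the conductor-like model lowers the barrier by 1.7 kcal/mol and SMD lowers it by 1.7 kcal/mol. In toluene the conductor-like model lowers the barrier by 0.9 kcal/mol and SMD lowers it by 1.1 kcal/mol. Of the two solvents in the conductor-like model, acetonitrile gives the lower barrier, by 0.8 kcal/mol. Charges are IAO charges. The labelled atoms, as drawn, are the acetyl carbon C3, the aryl-bearing nitrogen N4, the methine carbon C8 and the methyl-bearing nitrogen N9; at them C3-N4 forms, C3-N9 breaks, N9-C8 rises to a double bond and C8-N4 drops to a single bond. The labelled atoms bear about as much charge, whatever its sign, at the transition state as at the reactant end of the path. Take 100 steps computed alike whose labelled atoms bear about as much charge, signs aside, at the transition state: acetonitrile in the conductor-like model lowers the barrier in 46 of them, leaves it about the same in 36 and raises it in 18; this step is among the 46 with the lower barrier; in SMD acetonitrile lowers this step's barrier.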